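In `C[N+:2](=[CH2:3])[N-:7]C(=O)C(F)(F)F.CO[CH:5]=[CH2:1]>>CO[C@@H:5]1[CH2:3][N:2](C)[N:7](C(=O)C(F)(F)F)[CH2:1]1` two new bonds have to be made, C3-C5 and N7-C1, and nothing has to be broken outright: C3-N2 drops to a single bond, and C5-C1 drops to a single bond.

The step drawn here, read from left to right, is a 1,3-dipolar cycloaddition of an azomethine imine to an alkene.

Two molecules stand on the left. In `C[N+:2](=[CH2:3])[N-:7]C(=O)C(F)(F)F`, N2 carries the formal positive charge and a methyl group and is double-bonded to the methylene carbon C3, while N7 carries the formal negative charge and is bonded to the carbonyl carbon of an acyl group that ends in a trifluoromethyl group. The three atoms C3, N2 and N7 form a chain, and its two ends are the atoms that take up the new bonds. In `CO[CH:5]=[CH2:1]`, C5 bears the methoxy group and C1 is the methylene end of the double bond. As drawn, C3 ends up bonded to C5, the carbon with the methoxy group, and N7 ends up bonded to C1. The product is `CO[C@@H:5]1[CH2:3][N:2](C)[N:7](C(=O)C(F)(F)F)[CH2:1]1`, a five-membered ring with two adjacent nitrogen atoms, a methyl group on one of them, the acyl group on the other, and the methoxy group on the ring carbon opposite them.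

The path treated here runs through the exo transition state. The path runs in one stage.

Two conventions apply from here on. The setting, unless another is named: electronic energy, B3LYP-D3(BJ)/def2-SVP, the gas phase, with a barrier measured from the complex of the two partners. Throughout, by bond order is meant the Wiberg bond order in the IAO basis.

The atoms to look at are the two pairs that have to bond, C3 with C5 and N7 with C1. 3% into the stretch of the path in which the bonds change, the electronic energy at B3LYP-D3(BJ)/def2-SVP in the gas phase stands at 7.2 kcal/mol above the complex of the two partners; C3-C5 is 2.70 Å long (bond order 0.07), N7-C1 is 2.60 Å long (0.06).

Where does the transition state lie? 46% of the stretch of the path in which the bonds change lies before the transition state.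

How long are C3-C5 and N7-C1 at that point, and what are their bond orders? 46% into the stretch of the path in which the bonds change, the electronic energy at B3LYP-D3(BJ)/def2-SVP in the gas phase stands at 16.5 kcal/mol above the complex of the two partners; C3-C5 is 2.14 Å long (bond order 0.41), N7-C1 is 2.20 Å long (0.32).

How high is the barrier? The calculation gives a barrier of 16.5 kcal/mol above the complex of the two partners, in electronic energy at B3LYP-D3(BJ)/def2-SVP in the gas phase. Beside it stands a barrier of 19.8 kcal/mol above the complex of the two partners, in electronic energy at ωB97M-V/def2-TZVP//B3LYP-D3(BJ)/def2-SVP in the gas phase.

How far have the two forming bonds come at the transition state? The two forming bonds have made 37% of their change in bond order at the transition state, on average: by that measure (under 40% early, over 60% late) it is early; where it lies on the way, in per cent of the stretch, is another measure.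

From the point at 46% of the stretch of the path in which the bonds change, the energy has 48.5 kcal/mol yet to fall to the minimum at the product end of the path. The calculation arrives at a reaction energy that comes to -32.0 kcal/mol between the minima at the two ends of the path, in electronic energy at B3LYP-D3(BJ)/def2-SVP in the gas phase.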